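Reaction as drawn, with the groups at the reacting atoms to be read straight off it: `C[C@@:8]1(C(F)(F)F)[CH2:2][O:6][C:7]1=O>>C[C:8](C(F)(F)F)=[C:7]=O.[CH2:2]=[O:6]`. The step drawn here, read from left to right, is a [2+2] cycloreversion of a beta-lactone to a ketene and a carbonyl compound.

Groups on the ring of `C[C@@:8]1(C(F)(F)F)[CH2:2][O:6][C:7]1=O`: C8 carries a methyl group and a trifluoromethyl group, and its other two bonds go to the ring atoms C2 and C7. That makes C8 a quaternary carbon with no hydrogen on it, and it is drawn as a stereocentre. The three fluorines all sit on the trifluoromethyl carbon, a neighbour of C8, and none is on a ring atom. C2, next to C8, is a plain methylene carbon with two hydrogens. O6 is the ring oxygen, bonded to C2 and C7, and it carries nothing else. C7 is the carbonyl carbon, with its oxygen outside the ring. Going round, the lactone is a four-membered ring: C8, C2, O6, C7, and back to C8.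

Now the bond changes. Two ring bonds break, C8-C2 and O6-C7, and these two share no atom. The other two ring bonds survive the step as links between the same atoms: C8-C7 rises to a double bond, and C2-O6 rises to a double bond. The carbonyl group at C7 is drawn the same way on both sides.

So the ring opens into two molecules. In the ketene `C[C:8](=[C:7]=O)C(F)(F)F`, C7 now bears a double bond to C8 as well as its carbonyl oxygen, and C8, still holding its methyl and trifluoromethyl groups, is a stereocentre no longer. The other product, `[CH2:2]=[O:6]`, is formaldehyde, made of C2 with its two hydrogens and O6.

On geometries from B3LYP-D3(BJ)/def2-SVP throughout: electronic energies in the gas phase, with barriers from the reactant at its lowest located minimum. At B3LYP/def2-SVP this step's barrier is 62.1 kcal/mol, at B3LYP-D3(BJ)/def2-SVP 61.5 kcal/mol: a move by -0.6 kcal/mol. Its class, 161 steps computed alike, has a median of -0.6 kcal/mol for that change, with eight of ten from -1.1 kcal/mol to 0.0 kcal/mol: this step lies inside that span. For a next step of this class computed alike: add the class's median to the barrier at B3LYP/def2-SVP and allow for 0.6 kcal/mol: so near the sum came to the barrier at B3LYP-D3(BJ)/def2-SVP in eight of ten or more of these steps. For this step too the sum came within the allowance: 61.5 kcal/mol, 0.0 kcal/mol from its barrier at B3LYP-D3(BJ)/def2-SVP.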